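`O=C1CC[N+:2](=[CH2:4])[N-:1]1.CC[C:9]#[C:6]C>>CC[C:9]1=[C:6](C)[CH2:4][N:2]2CCC(=O)[N:1]21`

`O=C1CC[N+:2](=[CH2:4])[N-:1]1.CO[C:9]#[C:6]C>>CO[C:9]1=[C:6](C)[CH2:4][N:2]2CCC(=O)[N:1]21`

The two reactions shown share their class: either one, taken from left to right as drawn, is a 1,3-dipolar cycloaddition of an azomethine imine to an alkyne.

The azomethine imine on the left-hand side is the same in the ethyl member and the methoxy member: a five-membered ring of N1, N2, two methylene carbons and a carbonyl carbon, in which positive N2 and negative N1 are bonded to each other and N2 carries a double bond to the exocyclic methylene carbon C4. Its partner is an alkyne whose triple bond joins C6 and C9, with a methyl group on C6. The right-hand side of each reaction is a single neutral molecule, in which the original ring shares N1 and N2 with a second five-membered ring made up of N1, N2, C4, C6 and C9. Two bonds form, C4-C6 and N1-C9. None breaks: C4-N2 drops to a single bond, and C6-C9 drops to a double bond. The one changed group stands directly on C9, an atom whose bonds change, on both sides: an ethyl group in the ethyl member, and a methoxy group, attached through its oxygen, in the methoxy member. On the left-hand side it sits on an alkyne carbon, on the right-hand side on a carbon of the second ring.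

Lower means more negative or less positive, and a lower member is named only where the two differ by more than 1.0 kcal/mol; both reaction energies are defined alike: the difference between the separate, relaxed molecules of the two sides, with the left-hand side subtracted; the four numbers rest on the structures optimised at B3LYP-D3(BJ)/def2-SVP; what is compared throughout is the electronic reaction energy in the gas phase.

For the reaction energy at B3LYP/def2-SVP the calculation returns -51.9 kcal/mol for the ethyl member and -59.5 kcal/mol for the methoxy member; the difference comes to 7.6 kcal/mol, and the lower value belongs to the methoxy member.

The ethyl member's reaction energy at B3LYP-D3(BJ)/def2-SVP amounts to -60.8 kcal/mol, the methoxy member's to -67.4 kcal/mol; the difference comes to 6.6 kcal/mol, and the lower value belongs to the methoxy member.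

On paper, the methoxy member's reaction forwards and the ethyl member's backwards add up to an exchange, whose energy is the methoxy member's reaction energy less the ethyl member's.

The shifts from B3LYP/def2-SVP to B3LYP-D3(BJ)/def2-SVP are -8.9 kcal/mol (the ethyl member) and -7.9 kcal/mol (the methoxy member); the difference between the two changes by 1.0 kcal/mol, from -7.6 kcal/mol to -6.6 kcal/mol.

The count for this class covers 263 pairs built from 257 reactions: a pair's difference changes by a median of 0.6 kcal/mol, against 7.6 kcal/mol for a reaction energy alone, both as sizes; in eight pairs out of ten the change is 0.9 kcal/mol or less; a lower member is named at B3LYP/def2-SVP in 214 pairs; at B3LYP-D3(BJ)/def2-SVP that member stays lower in 193, gives way in none, and the call is too close in 21; this pair was itself counted for the class.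

On a further pair from this class, no correction is applied: the difference at B3LYP/def2-SVP is taken over at B3LYP-D3(BJ)/def2-SVP, and eight times out of ten that misses by 0.9 kcal/mol or less; the ranking is kept in 193 of 214 ranked pairs; for a single reaction energy the median shift is 7.6 kcal/mol: at least twice a difference's 0.6 kcal/mol; what is measured is the change of level, not the error of either level.

Held against that rule, this pair's difference changes by 1.0 kcal/mol, outside the rule's 0.9 kcal/mol; the methoxy member stays the lower member, at B3LYP/def2-SVP and at B3LYP-D3(BJ)/def2-SVP.

How often such an estimate holds was counted on some computed cases of the class; for further cases it may hold less often.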